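The forecaster could see the two drawn structures, the list of bonds that change, the level of theory and the medium; it could see no number from the calculation. The step as drawn: `C=[C:5]([N:6]=[CH2:2])[C:9](C)=O>>C=[C:5]1[N:6]([C:9](C)=O)[CH2:2]1`.

Read the left side the way a synthetic chemist reads it. C5 is an alkene carbon with a terminal methylene, and it carries two further groups: the acetyl group through C9, and N6. N6 is double-bonded to the methylene end C2. On the right, C5, N6 and C2 make a three-membered ring, C5 keeps its exocyclic methylene, and the acetyl group now stands on N6. The changes are quick to write down: C5-C2 forms, C9-N6 forms, C9-C5 breaks, and C2-N6 drops to a single bond. Two bonds form and one breaks, so the acetyl group moves from carbon to nitrogen in the same step that closes the ring.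

From these structures the forecaster reasoned that both jobs would be costly. The forecaster argued that closing a three-membered ring from an open chain would give up the conjugation of that chain. The forecaster pictured C9 bridging C5 and N6 during the shift, with the carbonyl group losing much of its stabilising overlap. The nitrogen lone pair should help the acetyl carbon across somewhat, and the amide-like nitrogen of the product should give something back. Even so, the step would have to pay for ring closure and lost conjugation at once. The forecaster expected the product to lie above the reactant, so the transition state should resemble the product. The forecaster concluded that the transition state would be late, with C5 already close to C2 and C9-C5 already stretched.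

Now the height of the climb. Unless something else is named, an energy here is an electronic energy at ωB97M-V/def2-TZVP on geometries from B3LYP-D3(BJ)/def2-SVP in the gas phase, and a barrier is counted from the minimum at the reactant end of the path. For this rearrangement the calculation gives an 82.8 kcal/mol barrier in electronic energy above the minimum at the reactant end of the path at ωB97M-V/def2-TZVP//B3LYP-D3(BJ)/def2-SVP in the gas phase. The blind forecast of 58.0 kcal/mol for the barrier in electronic energy above the minimum at the reactant end of the path at ωB97M-V/def2-TZVP//B3LYP-D3(BJ)/def2-SVP in the gas phase lies 24.8 kcal/mol under the calculated value. The step as a whole comes with a reaction energy of 8.7 kcal/mol in electronic energy between the minima at the two ends of the path at ωB97M-V/def2-TZVP//B3LYP-D3(BJ)/def2-SVP in the gas phase.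

Next, the geometry around C5. The ring bond C5-C2 has a C5-C2 distance of 1.47 Å at the product end of the path. Back at the transition state, the same bond shows a C5-C2 distance of 1.55 Å at the transition state. The forecast of 2.05 Å for C5-C2 is 0.50 Å longer than the calculated value. On the other side of C5, the bond to the acetyl carbon has a C9-C5 distance of 1.51 Å at the reactant end of the path. The optimised structure of the transition state shows a C9-C5 distance of 1.62 Å at the transition state. The forecast of 1.95 Å for C9-C5 is 0.33 Å longer than the calculated value. The link from the acetyl carbon to nitrogen comes out with a C9-N6 distance of 2.05 Å, beside a C9-N6 distance of 1.40 Å at the product end of the path.

Bond orders give a second reading of that structure. Charges are IAO charges and bond orders are Wiberg bond orders in the IAO basis, at B3LYP-D3(BJ)/def2-SVP. The bond order of C5-C2 at the transition state, 0.79, is larger than that of C9-N6, 0.24. The bond from C5 to the acetyl carbon shows a bond order of 0.69 for C9-C5 at the transition state, and the old double bond shows a bond order of 1.13 for C2-N6. C5-C2 stands at 80% of its change in bond order, and C9-N6 stands at 23% of its change in bond order. C9-C5 stands at 30% of its change in bond order. The path has a single stage, and along the path C5-C2 changes before C9-N6. Along the path C9-C5 lags behind C5-C2. On average the three forming and breaking bonds stand at 44% of their change in bond order at the transition state. The blind forecast that the transition state would be late does not hold: this is a central transition state.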